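Nitro member: `C[C:8]([N+](=O)[O-])=[CH2:7].N#Cc1cccc([C:9](=[O:4])[O:2][OH:3])c1>>C[C@:8]1([N+](=O)[O-])[CH2:7][O:3]1.N#Cc1cccc([C:9]([OH:4])=[O:2])c1`

Methyl member: `C[C:8](C)=[CH2:7].N#Cc1cccc([C:9](=[O:4])[O:2][OH:3])c1>>C[C:8]1(C)[CH2:7][O:3]1.N#Cc1cccc([C:9]([OH:4])=[O:2])c1`

Each of the two reactions drawn here, read from left to right, is an epoxidation of an alkene by a peracid (the Prilezhaev reaction).

What stays the same in both: the oxidant, and the reacting core of the alkene. The oxidant is a benzene ring with a cyano group and, meta to it, a peracid group. In that group C9 is double-bonded to O4 and single-bonded to O2, O2 is joined to O3, and O3 carries H3. The alkene is a terminal one: C7 is a methylene end, double-bonded to C8, and C8 carries a methyl group in both members.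

Bond changes, identical in both members: C7-O3 and C8-O3 form, O3-O2 breaks, O3-H3 breaks and H3-O4 forms. C7-C8 drops to a single bond, O2-C9 rises to a double bond and C9-O4 drops to a single bond.

The one group changed is the other substituent on C8: a nitro group in the nitro member, attached through its nitrogen, and a methyl group in the methyl member. It sits directly on a reacting atom, C8, which gains a bond to O3.

Products: C7, C8 and O3 close a three-membered ring, an epoxide. In the nitro member C8 bears methyl and nitro and is drawn with a defined configuration; in the methyl member it bears two methyl groups. The oxidant ends as the carboxylic acid, with the cyano group untouched.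

The zero of both barriers is the separated molecules; the barriers are told in electronic energy, in the gas phase; the geometries come from B3LYP-D3(BJ)/def2-SVP for both levels; which barrier is the lower is said only for gaps over 1.0 kcal/mol.

At B3LYP-D3(BJ)/def2-SVP, the nitro member has a barrier of 15.2 kcal/mol and the methyl member one of 8.1 kcal/mol; the gap is 7.1 kcal/mol, and the lower barrier is the methyl member's.

For the nitro member the barrier at B3LYP-D3(BJ)/def2-TZVP is 17.0 kcal/mol, for the methyl member it is 9.2 kcal/mol; the gap is 7.8 kcal/mol, and the lower barrier is the methyl member's.

The barriers move by +1.8 kcal/mol for the nitro member and by +1.1 kcal/mol for the methyl member between B3LYP-D3(BJ)/def2-SVP and B3LYP-D3(BJ)/def2-TZVP; the gap, the methyl member's barrier less the nitro member's, goes from -7.1 kcal/mol to -7.8 kcal/mol: a move of 0.7 kcal/mol.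

With 551 pairs of 404 reactions of this class counted, the median size of a barrier's move is 1.8 kcal/mol, that of a gap's move 0.5 kcal/mol; 1.0 kcal/mol or less holds for eight of ten gaps; of the 390 pairs whose gap is called at B3LYP-D3(BJ)/def2-SVP, the order is kept at B3LYP-D3(BJ)/def2-TZVP by 355, turned round by none and too close to call for 35; the count holds this pair too.

Where a further pair of the class comes in, the gap at B3LYP-D3(BJ)/def2-TZVP is usually found within 1.0 kcal/mol of the gap at B3LYP-D3(BJ)/def2-SVP; a barrier by itself moves by 1.8 kcal/mol in the median, at least twice as far as a gap (0.5 kcal/mol); these numbers are on the change of level alone, not on how true either level is.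

This pair's gap moves by 0.7 kcal/mol, within the 1.0 kcal/mol that eight of ten keep; the pair's order holds: the methyl member has the lower barrier at B3LYP-D3(BJ)/def2-SVP and at B3LYP-D3(BJ)/def2-TZVP.

How often such an estimate holds was counted on some computed cases of the class; for further cases it may hold less often.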